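`CC(C)(C)[S@@:8](=[O:7])[S:6][CH2:3]c1ccc(Cl)cc1`

Which bonds have to be made and broken among the named atoms H3, O7, C3, S6 and S8 in `CC(C)(C)[S@@:8](=[O:7])[S:6][CH2:3]c1ccc(Cl)cc1>>CC(C)(C)[S:8][OH:7].Clc1ccc([CH:3]=[S:6])cc1`?

As drawn, from left to right, this step is a syn elimination of a thiosulfinate over five centres, giving a thiocarbonyl compound and a sulfenic acid.

The drawing settles the count. One bond forms, H3-O7, and two bonds break, H3-C3 and S6-S8.

What stands at these atoms in the reactant, `CC(C)(C)[S@@:8](=[O:7])[S:6][CH2:3]c1ccc(Cl)cc1`? S8 is a sulfur drawn with a defined configuration. It bears a tert-butyl group, a double bond to O7 and a single bond to S6. O7 is a terminal oxygen, bonded to S8 alone. S6 is a sulfur with two neighbours, S8 and C3. C3 is a methylene carbon that carries H3, one unnamed hydrogen and a benzene ring, and that ring has a chlorine para to C3.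

How do the two ends of this chain meet? O7 stands at one end of the chain O7, S8, S6, C3, and H3 stands on C3 at the other. The new bond H3-O7 links those ends, and at the saddle point the reacting atoms form a ring of five atoms: O7, S8, S6, C3 and H3.

What is new in the two products? In the sulfenic acid, `CC(C)(C)[S:8][OH:7]`, O7 now bears the former H3, S8-O7 drops to a single bond, and S8 has two neighbours, with the configuration drawn at it gone. In the thiocarbonyl compound, `[S:6]=[CH:3]c1ccc(Cl)cc1`, C3-S6 rises to a double bond, C3 now bears one hydrogen, and S6 is a terminal sulfur.

Harmonic frequencies, geometries and energies all come from B3LYP-D3(BJ)/def2-SVP; an ideal gas, 1 atm, 298.15 K; both barriers are heights above the reactant at its lowest located minimum; throughout this class one molecule passes through the saddle point. The Gibbs free energy of activation is the electronic barrier plus the changes in zero-point energy and thermal enthalpy, plus the entropy term, which is minus the temperature times the change in entropy. This step's barrier is 14.7 kcal/mol in electronic energy and 11.7 kcal/mol in free energy: a correction of -3.0 kcal/mol. A median correction of -3.2 kcal/mol comes from 96 counted steps of the class; the range -4.1 kcal/mol to -2.8 kcal/mol covers four of five; the step told here lies inside that range. Take 3.2 kcal/mol off a further step's electronic barrier to estimate its barrier in free energy; of the class's counted steps at least four in five lay within the margin, 0.9 kcal/mol. Tried on this step: 14.7 kcal/mol with 3.2 kcal/mol taken off comes to 11.5 kcal/mol; the calculation gives 11.7 kcal/mol: 0.2 kcal/mol off, inside the margin. The def2-SVP basis is too small for the bonds of oxidised sulfur. This step's electronic barrier is better taken from ωB97M-V/def2-TZVP, which on the same geometries gives 24.5 kcal/mol.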